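The bonds to be made and broken are read off `O=Cc1cc[c:8](-[c:7]2[n:1][o:2][c:4](=O)[o:9]2)cn1>>O=Cc1cc[c:8]([N:1]=[C:7]=[O:9])cn1.O=[C:4]=[O:2]`. C8-N1 forms. C8-C7 breaks, N1-O2 breaks, and C4-O9 breaks. As drawn, from left to right, this step is a loss of carbon dioxide from a dioxazolone to an isocyanate (the Lossen type). The reactant, `O=Cc1cc[c:8](-[c:7]2[n:1][o:2][c:4](=O)[o:9]2)cn1`, is a pyridine with two substituents: a formyl group on the ring carbon next to the ring nitrogen and, across the ring from that carbon, a five-membered heterocycle made of two carbons, two oxygens and one nitrogen. The heterocycle runs C7, N1, O2, C4, O9 and back to C7. C7 is its attachment point to the pyridine, at C8, and C4 bears a carbonyl oxygen outside the heterocycle. C8 is separated from the ring nitrogen by one ring carbon. In the isocyanate `[O:9]=[C:7]=[N:1][c:8]1ccc(C=O)nc1`, C8 has passed from C7 to N1; N1 is doubly bonded to C7, and C7 carries O9 as its other partner. C7-O9 rises to a double bond. The second product, `O=[C:4]=[O:2]`, is carbon dioxide, built from C4, O2 and the carbonyl oxygen of C4. O2-C4 rises to a double bond. Electronic energies in the gas phase are used throughout; a reaction energy is the difference between the separate, relaxed molecules of the two sides; both levels are run on one set of geometries, from B3LYP-D3(BJ)/def2-SVP. For this step the calculation gives a reaction energy of -43.6 kcal/mol at B3LYP-D3(BJ)/def2-SVP and of -40.1 kcal/mol at ωB97M-V/def2-TZVP: a shift of +3.5 kcal/mol. In this class, with 256 steps counted, the same change of level shifts the reaction energy by +3.1 kcal/mol in the median, by +2.8 kcal/mol to +3.5 kcal/mol in eight of ten; this step is among those counted and lies at the upper end of that span. Given a further step of the class, the class's rule gives its reaction energy at ωB97M-V/def2-TZVP as the one at B3LYP-D3(BJ)/def2-SVP plus 3.1 kcal/mol, usually to within 0.4 kcal/mol, that span's farthest reach from its median; it is the shift's spread that the margin measures: how near either level comes to the true value is another matter. For this step the rule yields -43.6 kcal/mol plus 3.1 kcal/mol, that is -40.5 kcal/mol, against -40.1 kcal/mol at ωB97M-V/def2-TZVP; the difference, 0.4 kcal/mol, is inside the margin.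

How often such an estimate holds was counted on some computed cases of the class; for further cases it may hold less often.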